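`CO[C:4]1=[N:2][C@H:7](COC(C)=O)[CH2:8]1`

A methoxy group sits on C4, the ring carbon that is doubly bonded to N2. On the other side of N2 stands C7, which bears one hydrogen and an acetoxymethyl group. C8 is a methylene with no substituent, and it closes the ring by linking C7 back to C4. The reaction as drawn is `CO[C:4]1=[N:2][C@H:7](COC(C)=O)[CH2:8]1>>CO[C:4](/[N:2]=[CH:7]/COC(C)=O)=[CH2:8]`.

Which bond is lost? The left side has a ring of four atoms, C4, N2, C7 and C8, and the right side has no ring at all, so one ring bond has to go. C8-C7 breaks, and it is the one bond that does. The atoms stay linked in the chain C8, C4, N2, C7, with no other bond made or cut.

What happens to the bonds that remain in that chain? C8-C4 rises to a double bond. N2-C7 rises to a double bond. C4-N2 drops to a single bond. The chain carries two double bonds joined through that single bond.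

Where do the groups end up? The methoxy group stays on C4, which now carries the terminal methylene C8 by its double bond. The acetoxymethyl group stays on C7, which keeps its hydrogen. No hydrogen changes place in this step. C7 is a stereocentre in the reactant as drawn. In the product the double bond from N2 to C7 is drawn with C4 and the acetoxymethyl group on opposite sides.

What does it cost to break open this ring? No structure was relaxed in a solvent: each number there rests on single points at the gas-phase geometries and is set against the gas phase; energies are electronic, at B3LYP-D3(BJ)/def2-SVP, the barrier counted from the minimum at the reactant end of the path; 0.5 kcal/mol or less counts as about the same. For the ring opening the calculation finds a barrier of 35.7 kcal/mol in the gas phase.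

For acetonitrile, the conductor-like model raises the barrier by 0.3 kcal/mol; SMD raises it by 1.0 kcal/mol: the first counts as about the same as in the gas phase. For toluene, the conductor-like model raises the barrier by 0.2 kcal/mol; SMD raises it by 0.9 kcal/mol: the first counts as about the same as in the gas phase. Acetonitrile and toluene leave the barrier about where the other does, 0.1 kcal/mol apart, both in the conductor-like model. The ester group on the side chain keeps all its bonds as drawn.

By charge is meant the IAO charge. The labelled atoms are the four ring atoms of the reactant as drawn, C4, N2, C7 and C8, and at them C8-C7 breaks, C8-C4 rises to a double bond, N2-C7 rises to a double bond and C4-N2 drops to a single bond. At the transition state the labelled atoms bear 0.12 e more charge, signs aside, than at the reactant end of the path. Take 100 steps computed alike whose labelled atoms bear over 0.10 e more charge, signs aside, at the transition state: acetonitrile in the conductor-like model lowers the barrier in 64 of them, leaves it about the same in 21 and raises it in 15; this step is among the 21 with about the same barrier; in SMD acetonitrile raises this step's barrier.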